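Which bonds have to be made and broken in `C[S:9]C.C1CCC([C:7](=[O:1])[O:3][OH:6])C1>>C[S:9](C)=[O:6].C1CCC([C:7]([OH:1])=[O:3])C1`?

The step drawn here, read from left to right, is an oxidation of a sulfide or thiophene at sulfur by a peracid.

Two bonds form, S9-O6 and H6-O1, and two break, O6-H6 and O6-O3. Two others change their order, O3-C7 and C7-O1.

What are the two molecules? One is dimethyl sulfide: S9 stands between two methyl groups, with two single bonds to carbon and no bond to oxygen. The other is a cyclopentane ring with one substituent, attached through C7. C7 is double-bonded to O1 and single-bonded to O3. O3 is joined to O6, and O6 carries H6, so the chain from the ring runs C7, O3, O6, H6. The four other ring carbons carry hydrogens alone, and no bond of the ring changes. Both molecules are neutral as drawn, with no formal charge on any atom.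

Which oxygen does S9 take? It takes O6, the end of the chain. O6 has two bonds in the reactant, and both of them break: O6-H6 and O6-O3.

Where does H6 end? It does not end on O3, the oxygen that has lost O6. It ends on O1, three bonds from O6 along the chain, and H6-O1 is the new bond there.

What happens at C7? It keeps its bond to the ring. C7-O1 drops to a single bond, and O3-C7 rises to a double bond.

What comes out? Two molecules again: dimethyl sulfoxide, with O6 on S9, and cyclopentanecarboxylic acid, whose carboxyl group has O3 as its carbonyl oxygen and O1 as its hydroxyl oxygen.

B3LYP-D3(BJ)/def2-SVP for energies, geometries and harmonic frequencies alike, ideal gases at 298.15 K and 1 atm each; in this class two molecules meet at the saddle point, and barriers count from the separated molecules.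

The Gibbs free energy of activation is the electronic barrier plus the changes in zero-point energy and thermal enthalpy, plus the entropy term, which is minus the temperature times the change in entropy.

In electronic energy 4.7 kcal/mol, in free energy 14.2 kcal/mol: this reaction's correction comes to +9.5 kcal/mol.

The entropy term alone comes to +9.7 kcal/mol: at the saddle point two molecules move as one unit, and free motion has turned into vibration.

In the 69 reactions counted for this class the median correction is +10.5 kcal/mol, four in five from +9.8 kcal/mol to +11.9 kcal/mol; here it lies under that range.

What to try on a further reaction of the class: add 10.5 kcal/mol, allow a margin of 1.4 kcal/mol; at least four cases in five stayed inside that.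

Here: 4.7 kcal/mol plus 10.5 kcal/mol makes 15.2 kcal/mol, against 14.2 kcal/mol computed: 1.0 kcal/mol apart, inside the margin; the margin is the longer of that range's two sides from the median, so a reaction beyond the end nearer the median can still lie inside it.

How often such an estimate holds was counted on some computed cases of the class; for further cases it may hold less often.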